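`C/[N:8]=[C:5](\C)[O:4][C:3](=O)c1ccncc1`

Start with the atoms that react. N8 carries a methyl group and is double-bonded to C5. C5 carries a second methyl group and is joined through O4 to C3, a carbonyl carbon bearing a pyridine ring. The step as drawn is `C/[N:8]=[C:5](\C)[O:4][C:3](=O)c1ccncc1>>C[N:8]([C:5](C)=[O:4])[C:3](=O)c1ccncc1`.

As drawn, from left to right, this step is a Mumm rearrangement.

What changes between the two sides? N8-C3 forms and O4-C3 breaks. C5-O4 rises to a double bond, and C5-N8 drops to a single bond.

What should this cost? The forecaster pictured N8 attacking C3 in one cyclic transition state with O4-C3 lengthening. The forecaster reasoned that closing so small a ring would cost energy. Twisting the carbonyl group out of conjugation with the pyridine ring should cost more, and bending N8 toward C3 should add to the bill. The forecaster thought the electron-poor pyridine ring would help by making C3 a good acceptor for the lone pair of N8. The forecaster concluded that the costs would decide the height of the barrier.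

What should the step release? The forecaster argued that two carbonyl groups on one nitrogen would each gain from its lone pair. Trading a carbon-nitrogen double bond and a carbon-oxygen single bond for a carbon-oxygen double bond and a carbon-nitrogen single bond should also pay. The forecaster expected the step to release energy on both counts.

How high is the barrier? Energies are given in electronic energy at ωB97M-V/def2-TZVP//B3LYP-D3(BJ)/def2-SVP in the gas phase, unless something else is named, and a barrier is counted from the reactant at its lowest located minimum. The calculation finds a barrier of 21.0 kcal/mol in electronic energy above the reactant at its lowest located minimum at ωB97M-V/def2-TZVP//B3LYP-D3(BJ)/def2-SVP in the gas phase. The blind forecast of 28.0 kcal/mol for the barrier in electronic energy above the reactant at its lowest located minimum at ωB97M-V/def2-TZVP//B3LYP-D3(BJ)/def2-SVP in the gas phase lies 7.0 kcal/mol over the calculated value.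

From where does the count start? The minimum at the reactant end of the path is a starting point of its own, and from there the climb comes to a barrier of 18.1 kcal/mol in electronic energy above the minimum at the reactant end of the path at ωB97M-V/def2-TZVP//B3LYP-D3(BJ)/def2-SVP in the gas phase.

What do other levels give for the same saddle point? On the geometries optimised at B3LYP-D3(BJ)/def2-SVP, the saddle point's and those of the minima on both sides, the barrier in electronic energy above the reactant at its lowest located minimum in the gas phase comes to 20.2 kcal/mol at B3LYP-D3(BJ)/def2-SVP, 20.1 kcal/mol at B3LYP-D3(BJ)/def2-TZVP, 24.3 kcal/mol at M06-2X/6-31G(d), 20.4 kcal/mol at ωB97X-D/6-311+G(d,p) and 21.0 kcal/mol at ωB97M-V/def2-TZVP. Taking the shifts one by one, in electronic energy in the gas phase, the change from B3LYP-D3(BJ)/def2-SVP to B3LYP-D3(BJ)/def2-TZVP//B3LYP-D3(BJ)/def2-SVP moves the barrier, counted from the reactant at its lowest located minimum, by 0.1 kcal/mol, which counts as about the same. Likewise, in electronic energy in the gas phase, the change from B3LYP-D3(BJ)/def2-SVP to ωB97X-D/6-311+G(d,p)//B3LYP-D3(BJ)/def2-SVP moves the barrier, counted from the reactant at its lowest located minimum, by 0.2 kcal/mol, which counts as about the same. Next, in electronic energy in the gas phase, the change from B3LYP-D3(BJ)/def2-SVP to M06-2X/6-31G(d)//B3LYP-D3(BJ)/def2-SVP raises the barrier, counted from the reactant at its lowest located minimum, by 4.1 kcal/mol.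

The last question is the surrounding medium, with four continuum models on hand. Going from the gas phase to a conductor-like polarizable continuum model of toluene at B3LYP-D3(BJ)/def2-SVP, in electronic energy, lowers the barrier, counted from the reactant at its lowest located minimum, by 1.3 kcal/mol. Alongside it, going from the gas phase to the SMD (solvation model based on density) continuum model of toluene at B3LYP-D3(BJ)/def2-SVP, in electronic energy, lowers the barrier, counted from the reactant at its lowest located minimum, by 2.2 kcal/mol. Then, going from the gas phase to a conductor-like polarizable continuum model of acetonitrile at B3LYP-D3(BJ)/def2-SVP, in electronic energy, lowers the barrier, counted from the reactant at its lowest located minimum, by 2.5 kcal/mol. Finally, going from the gas phase to the SMD (solvation model based on density) continuum model of acetonitrile at B3LYP-D3(BJ)/def2-SVP, in electronic energy, lowers the barrier, counted from the reactant at its lowest located minimum, by 2.9 kcal/mol.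

Where does the step lead? The path ends with a reaction energy in electronic energy between the minima at the two ends of the path at ωB97M-V/def2-TZVP//B3LYP-D3(BJ)/def2-SVP in the gas phase that comes to -15.4 kcal/mol. A second figure is a reaction energy in electronic energy between the minima at the two ends of the path at B3LYP-D3(BJ)/def2-SVP in the gas phase that comes to -16.9 kcal/mol. The calculation also has a reaction energy in electronic energy between the separate, relaxed molecules of the two sides at ωB97M-V/def2-TZVP//B3LYP-D3(BJ)/def2-SVP in the gas phase that comes to -14.5 kcal/mol. The blind forecast of -20.0 kcal/mol for the reaction energy in electronic energy between the separate, relaxed molecules of the two sides at ωB97M-V/def2-TZVP//B3LYP-D3(BJ)/def2-SVP in the gas phase lies 5.5 kcal/mol under the calculated value.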